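`CC[C@H:6]([CH2:5]C(F)(F)F)[O:2][C:9](SC)=[S:1]>>CC/[CH:6]=[CH:5]/C(F)(F)F.CS[C:9](=[O:2])[SH:1]`

`CC[C@@H:6]([CH2:5]C(=O)C(F)(F)F)[O:2][C:9](SC)=[S:1]>>CC/[CH:6]=[CH:5]/C(=O)C(F)(F)F.CS[C:9](=[O:2])[SH:1]`

The two reactions drawn here belong to one class: read from left to right, each is a Chugaev elimination.

The single change between the two structures lies on C5: the trifluoromethyl member carries a trifluoromethyl group there, and the trifluoroacetyl member carries a trifluoroacetyl group, bonded to C5 through its carbonyl carbon. Each reactant is a methyl xanthate ester. C6 bears an ethyl group, a hydrogen, C5 and the oxygen O2. O2 links C6 to the thiocarbonyl carbon C9, which also holds a methylthio group and the sulfur S1. C5 is a methylene carbon, and one of its two hydrogens is H5.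

The bond changes are the same in both members. The H5-S1 bond forms, the H5-C5 bond breaks, and the C6-O2 bond breaks. C5-C6 rises to a double bond, O2-C9 rises to a double bond, and C9-S1 drops to a single bond. The atoms H5, S1, C9, O2, C6 and C5 form a ring of six atoms at the transition state.

The varied group therefore stands directly on a reacting atom: C5, the carbon from which H5 departs. Each reaction gives two products. One is an alkene with a trans C5-C6 double bond, carrying the ethyl group on C6 and the varied group on C5. The other, common to both members, has C9 double-bonded to O2 and singly bonded to the methylthio group and to S1, which now carries the former H5.

One set of geometries, from the gas phase, serves both media; the zero of both barriers is the reactant at its lowest located minimum; electronic energy and the level B3LYP-D3(BJ)/def2-SVP apply to every barrier here; no lower barrier is named where the two lie within 1.0 kcal/mol. For the trifluoromethyl member the barrier in the gas phase is 37.4 kcal/mol, for the trifluoroacetyl member it is 31.9 kcal/mol; the trifluoroacetyl member's is the lower by 5.5 kcal/mol. The trifluoromethyl member comes to a barrier of 36.4 kcal/mol in a conductor-like polarizable continuum model of acetonitrile, the trifluoroacetyl member to one of 31.6 kcal/mol: the trifluoroacetyl member has the lower barrier, by 4.8 kcal/mol. Going from the gas phase to the conductor-like model of acetonitrile, the barrier of the trifluoromethyl member moves by -1.0 kcal/mol, that of the trifluoroacetyl member by -0.3 kcal/mol: the gap (the trifluoroacetyl member's barrier less the trifluoromethyl member's) goes from -5.5 kcal/mol to -4.8 kcal/mol and so moves by 0.7 kcal/mol. For the 119 pairs counted in this class, which 134 reactions make up, a single barrier moves by a median of 1.5 kcal/mol, the gap of a pair by a median of 0.6 kcal/mol, signs left aside; eight of ten gaps stay within 1.4 kcal/mol; taken over the 86 pairs whose gap is called in the gas phase: the same order in the conductor-like model of acetonitrile in 74, the other order in none, too close to call in 12; this pair is among those counted. With a further pair of the class in view, take the gap in the gas phase as the estimate of the gap in the conductor-like model of acetonitrile, usually to within 1.4 kcal/mol; against a gap's 0.6 kcal/mol, a barrier's own median move is 1.5 kcal/mol: twice as much or more; how true the continuum model is lies outside these numbers. For this pair the gap's move is 0.7 kcal/mol: within the 1.4 kcal/mol that covers eight cases of ten; and the order stands: the lower barrier is the trifluoroacetyl member's in the gas phase and in the conductor-like model of acetonitrile.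

How often such an estimate holds was counted on some computed cases of the class; for further cases it may hold less often.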